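`Fc1cccc([N:3]=[N+:7]=[N-:9])c1.CO/[CH:4]=[CH:8]/C=O`

The ring to watch holds five atoms, three nitrogens and two carbons, N3, N7, N9, C4 and C8, and it closes in this reaction: `Fc1cccc([N:3]=[N+:7]=[N-:9])c1.CO/[CH:4]=[CH:8]/C=O>>CO[C@@H:4]1[N:9]=[N:7][N:3](c2cccc(F)c2)[C@H:8]1C=O`. As drawn, from left to right, this step is a 1,3-dipolar cycloaddition of an azide to an alkene. Partner A is `[N-:9]=[N+:7]=[N:3]c1cccc(F)c1`, which bears N3, N7 and N9, and partner B is `CO/[CH:4]=[CH:8]/C=O`, which bears C4 and C8.

I read the drawing first. N3 carries the aryl ring, whose fluorine stands meta to that nitrogen. C4 carries the methoxy group and C8 carries the aldehyde group. Two bonds form, N3-C8 and N9-C4, and the ring closes through them. C8-C4 drops to a single bond, and N3-N7 drops to a single bond as well. Bond orders are Wiberg bond orders in the IAO basis and charges are IAO charges, at B3LYP-D3(BJ)/def2-SVP.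

That leaves plain questions for anyone planning this step. Do the two new bonds form in one go, or does an intermediate sit between them? How long are they at the transition state, and how far has each come? Which partner supplies electrons to the other? What does the climb cost, and where does the step end?

Along the path the bonds change in one stage. The optimised structure has N3-C8 at 2.08 Å and N9-C4 at 2.04 Å at the transition state. The path ends with N3-C8 measuring 1.46 Å at the product end of the path and N9-C4 measuring 1.49 Å. In terms of bonding, the saddle point carries N3-C8 with a bond order of 0.35 at the transition state and N9-C4 with a bond order of 0.42. Next to them stand C8-C4 with a bond order of 1.34 and N3-N7 with a bond order of 1.40. N3-C8 has covered 37% of the way to its product bond order, and N9-C4 has covered 44% of the way to its product bond order. The pair shows a synchronicity of 0.91 at the transition state, and this is a central transition state.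

Now the electrons, which decide nothing until we see where they go. Partner B has given up 0.09 e of charge at the transition state, and partner A has taken up 0.09 e of charge at the transition state. On the orbital side, the gap from the HOMO of partner A to the LUMO of partner B at B3LYP-D3(BJ)/def2-SVP, 5.3 eV, and the gap from the HOMO of partner B to the LUMO of partner A at B3LYP-D3(BJ)/def2-SVP, 5.3 eV, are about the same.

Now the cost. The setting, unless another is named: electronic energy, ωB97M-V/def2-TZVP//B3LYP-D3(BJ)/def2-SVP, the gas phase, with a barrier measured from the complex of the two partners. The climb comes out as a barrier of 27.9 kcal/mol above the complex of the two partners, in electronic energy at ωB97M-V/def2-TZVP//B3LYP-D3(BJ)/def2-SVP in the gas phase. What does it take to bend each partner into shape? The 27.0 kcal/mol of electronic energy to distort partner A, the 13.0 kcal/mol of electronic energy to distort partner B and the electronic interaction energy of -21.6 kcal/mol between them add up to the barrier of 18.4 kcal/mol in electronic energy above the separated molecules at B3LYP-D3(BJ)/def2-SVP in the gas phase. Where does the step end? The calculation has a reaction energy that comes to -18.5 kcal/mol between the minima at the two ends of the path, in electronic energy at ωB97M-V/def2-TZVP//B3LYP-D3(BJ)/def2-SVP in the gas phase.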